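Let us begin with what both paths share. On the board stand the same two molecules, the diene `F[C:6]([CH:9]=[CH2:5])=[CH2:2]` and the thioketone `CC1(C)CC(C)(C)[C:8]1=[S:3]`. The diene has four carbons in a row, C2, C6, C9 and C5. C2 and C5 are its ends, C6 and C9 its inner carbons, and the fluorine on C6 is the inner substituent that gives the two paths their names. In the thioketone, C8 belongs to a four-membered ring, and its two ring neighbours each carry two methyl groups.

Whichever way the partners meet, two new bonds form, one to C8 and one to S3. On both paths C8-S3 drops to a single bond. C5-C9 and C6-C2 drop to single bonds as well, and C9-C6 rises to a double bond. Both products carry a six-membered ring holding the sulfur, and that ring shares one carbon with the four-membered ring.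

The fork is a matter of which diene end goes to which atom. On the path called sulfur near inner substituent, C5-C8 and C2-S3 form, and we arrive at `CC1(C)CC(C)(C)[C:8]12[CH2:5][CH:9]=[C:6](F)[CH2:2][S:3]2`. Here S3 is bonded to C2, and C2 is bonded to the fluorine-bearing C6. On the path called sulfur far from inner substituent, C2-C8 and C5-S3 form, and we arrive at `CC1(C)CC(C)(C)[C:8]12[CH2:2][C:6](F)=[CH:9][CH2:5][S:3]2`. Here S3 is bonded to C5, and C5 is bonded to C9, the inner carbon with a hydrogen.

That leaves us with some open questions. How far has each new bond come at each transition state? How high is each barrier? And what, if anything, sets the two transition states apart?

We take the near path now. To follow how far a bond has changed we use bond orders, and the bond orders are of Wiberg's kind, in the IAO basis, at B3LYP-D3(BJ)/def2-SVP. The optimised saddle point has 2.29 Å for C5-C8 and 2.49 Å for C2-S3 at the transition state of the sulfur near inner substituent path. C5-C8 has made 35% of its change in bond order, and C2-S3 has made 35% of its change in bond order.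

Now we swap the ends of the diene and draw the other saddle point. The calculation has 2.29 Å for C2-C8 and 2.52 Å for C5-S3 at the transition state of the sulfur far from inner substituent path. C2-C8 has made 35% of its change in bond order, and C5-S3 has made 32% of its change in bond order.

With both structures on the board, we can turn to the heights. For what comes next, unless something else is named, barriers are counted from the separated molecules and given in electronic energy, in the gas phase, at ωB97M-V/def2-TZVP//B3LYP-D3(BJ)/def2-SVP. Setting the two saddle points side by side, going from the sulfur far from inner substituent path to the sulfur near inner substituent path raises the barrier in electronic energy above the separated molecules at ωB97M-V/def2-TZVP//B3LYP-D3(BJ)/def2-SVP in the gas phase by 1.6 kcal/mol, from 20.0 kcal/mol to 21.6 kcal/mol. In the calculation, the sulfur far from inner substituent path is favoured over the sulfur near inner substituent path, of the paths computed.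

Now we go through the differences one question at a time. Where along its path does each saddle point sit? The transition state is early in both paths. How do the two new bonds of the near path compare with each other? At the transition state of the sulfur near inner substituent path, C5-C8 and C2-S3 are about equally far along.

We move on to the far ends of the two paths and ask how the two products compare. The reaction energy in electronic energy between the separate, relaxed molecules of the two sides at ωB97M-V/def2-TZVP//B3LYP-D3(BJ)/def2-SVP in the gas phase on the sulfur far from inner substituent path, -35.4 kcal/mol, and that on the sulfur near inner substituent path, -34.5 kcal/mol, are about the same.

One more look at the same two saddle points remains, this time with the method that optimised them. The barrier in electronic energy above the separated molecules at B3LYP-D3(BJ)/def2-SVP in the gas phase on the sulfur near inner substituent path, 15.3 kcal/mol, is higher than that on the sulfur far from inner substituent path, 13.2 kcal/mol.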